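In the azomethine imine `C[N+:6](=[CH2:7])[N-:3]C(=O)C(F)(F)F`, N3 bears a trifluoroacetyl group, N6 a methyl group, and C7 is a methylene end; in the alkene `C/[CH:5]=[CH:8]\C=O`, C5 bears a methyl group and C8 a formyl group. The product side is the single molecule `C[N:6]1[CH2:7][C@@H:5](C)[C@@H:8](C=O)[N:3]1C(=O)C(F)(F)F`. As drawn, from left to right, this step is a 1,3-dipolar cycloaddition of an azomethine imine to an alkene. The azomethine imine is neutral overall and carries two formal charges, positive on N6 and negative on N3, with a double bond between N6 and C7. The alkene is a chain of four carbons, and its methyl and formyl groups stand cis across the C5-C8 double bond. On the product side, C7-C5 forms between the methylene end and the methyl-bearing carbon, and N3-C8 forms between the nitrogen with the trifluoroacetyl group and the formyl-bearing carbon. C7-N6 drops to a single bond, and C5-C8 drops to a single bond. Neither N3 nor N6 carries a formal charge in the product. The product contains a saturated ring of five atoms, three of them carbon and two of them adjacent nitrogens. The chain C7, N6, N3 and the pair C5, C8 make up this ring. The formyl group on C8 and the trifluoroacetyl group on N3 stand on neighbouring ring atoms, and the methyl groups on N6 and C5 stand on atoms separated by C7. C5 and C8 are stereocentres in the product, each drawn with a defined configuration. The level is B3LYP-D3(BJ)/def2-SVP in the gas phase, for geometries and harmonic frequencies too; both reaction energies are taken between the separate, relaxed molecules of the two sides, the reactant side's energy being taken off the product side's; the class is one in which two molecules become one; free energies are for ideal gases at 298.15 K, each species at 1 atm. For this step the calculation gives a reaction energy of -39.6 kcal/mol in electronic energy and of -20.1 kcal/mol in free energy: its correction is +19.5 kcal/mol. Two molecules end as one, so free motion has turned into vibration: the entropy term alone comes to +16.3 kcal/mol; the rest of the correction, +3.2 kcal/mol, is zero-point energy and thermal enthalpy. Class aside, over 22,021 computed steps in which two molecules become one, none larger than 28 non-hydrogen atoms, around a median of +18.1 kcal/mol, four in five of the corrections lie from +16.1 kcal/mol to +19.7 kcal/mol; without a class to go by, the estimate is the electronic reaction energy plus 18.1 kcal/mol, give or take 2.0 kcal/mol. That count is mostly of cycloadditions, though, and a whole class of any kind can lie outside its margin, often at about 15 kcal/mol. In this class by itself 238 steps are counted: a median correction of +18.7 kcal/mol, with four in five from +17.7 kcal/mol to +19.7 kcal/mol; this step's own correction lies inside that range. Knowing the class sharpens the estimate: add 18.7 kcal/mol to the electronic reaction energy of a further step to reach the one in free energy, margin 1.0 kcal/mol, that range's farthest reach from its median; both margins are on the correction between the two kinds of energy, neither on the level's own error. On this step the coarser rule gives -21.5 kcal/mol against -20.1 kcal/mol computed: 1.4 kcal/mol apart, inside the coarser rule's margin of 2.0 kcal/mol. With the class's median instead, -39.6 kcal/mol plus 18.7 kcal/mol makes -20.9 kcal/mol, 0.8 kcal/mol away from the computed -20.1 kcal/mol, inside the class's margin of 1.0 kcal/mol; on this step the class's rule is the closer of the two.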